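Which bonds have to be made and broken in `C[N+:1](C)(C)[N-:4][C:9](=[O:7])[c:2]1ccc(Cl)cc1>>C[N:1](C)C.Clc1cc[c:2]([N:4]=[C:9]=[O:7])cc1`, and what does each molecule look like on the two sides?

C2-N4 has to be made, while C2-C9 and N4-N1 have to break. As drawn, from left to right, this step is a Curtius-type rearrangement of an N-acyl aminimide, the carbon group passing from the acyl carbon to nitrogen as the tertiary amine leaves.

Start on the left, with the one reactant, `C[N+:1](C)(C)[N-:4][C:9](=[O:7])[c:2]1ccc(Cl)cc1`. N1 carries three methyl groups and a formal positive charge, and its fourth bond goes to N4, which carries a formal negative charge. N4 has one further neighbour, the acyl carbon C9. That carbon is double-bonded to O7 and joined to C2, a carbon of a six-membered benzene ring. A chlorine stands on the ring para to C2.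

On the right stand two neutral molecules. One is trimethylamine, `C[N:1](C)C`, in which N1 keeps its three methyl groups and has no formal charge. The other is para-chlorophenyl isocyanate, `[O:7]=[C:9]=[N:4][c:2]1ccc(Cl)cc1`. In this molecule the ring carbon C2 carries a nitrogen where the reactant has a carbon, and N4 stands between C2 and C9. C9-N4 rises to a double bond, and C9 now has two neighbours, N4 and O7, each joined to it by a double bond.

Both levels are run on one set of geometries, from B3LYP-D3(BJ)/def2-SVP; reaction energies are differences between the separate, relaxed molecules of the two sides; all energies are electronic energies in the gas phase. The reaction energy of this step is -15.2 kcal/mol at M06-2X/def2-TZVP, -14.1 kcal/mol at ωB97M-V/def2-TZVP; the shift is +1.1 kcal/mol. For this class (33 counted steps), the same change of level shifts the reaction energy by +1.1 kcal/mol in the median, by +0.7 kcal/mol to +1.3 kcal/mol in eight of ten; among those counted, this step lies inside that span. Given a further step of the class, the reaction energy at ωB97M-V/def2-TZVP is estimated as the one at M06-2X/def2-TZVP plus 1.1 kcal/mol, give or take 0.4 kcal/mol (how far that span reaches from its median); what the margin covers is the shift's spread among the counted steps, not the error of either level. On this step -15.2 kcal/mol plus 1.1 kcal/mol gives -14.1 kcal/mol, which is the value computed at ωB97M-V/def2-TZVP to the tenth; taken over unchanged, the value at M06-2X/def2-TZVP would lie 1.1 kcal/mol from the one at ωB97M-V/def2-TZVP.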